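Two molecules are drawn, one with a methyl group and a para-fluorophenyl group at its two ends, the other with a chlorine and a hydrogen at its two ends: `C[N-:9][N+:6]#[C:7]c1ccc(F)cc1.Cl[C:4]#[CH:2]>>C[n:9]1[n:6][c:7](-c2ccc(F)cc2)[c:4](Cl)[cH:2]1`.

The step drawn here, read from left to right, is a 1,3-dipolar cycloaddition of a nitrile imine to an alkyne.

What does the nitrile imine hold between its two groups? In `C[N-:9][N+:6]#[C:7]c1ccc(F)cc1` a chain of three atoms runs N9, N6, C7. N9 bears the methyl group and a formal negative charge. N6 stands in the middle with a formal positive charge, joined to N9 by a single bond and to C7 by a triple bond, and it carries no group of its own. C7 bears the para-fluorophenyl group. That aryl ring has six carbons, and its fluorine stands opposite the carbon attached to the chain.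

What does the alkyne offer? In `[CH:2]#[C:4]Cl` two carbons, C4 and C2, are joined by a triple bond. C4 bears the chlorine and C2 bears the hydrogen.

Which atoms become bonded? The labels pair the ends of the chain with the ends of the alkyne. C7-C4 forms, joining the aryl-bearing carbon to the chlorine-bearing carbon. N9-C2 forms, joining the methyl-bearing nitrogen to the hydrogen-bearing carbon. Two bonds form, and every atom stays attached to the neighbours it had.

What becomes of the two triple bonds? C7-N6 and C4-C2 are drawn as triple bonds in the reactants. In the product each is a ring bond, and neither is triple.

What is new in the product `Cn1cc(Cl)c(-c2ccc(F)cc2)n1`? It holds a five-membered ring of two nitrogens and three carbons, and the formal charges of the chain are gone. The chlorine and the aryl group stand on neighbouring ring carbons, and the methyl group stands on a ring nitrogen.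

Counted from the separated molecules; in this class two molecules meet at the saddle point; all at B3LYP-D3(BJ)/def2-SVP, geometries and harmonic frequencies too, as ideal gases at 298.15 K and 1 atm each. Added here are the changes in zero-point energy and thermal enthalpy and the entropy term, which is minus the temperature times the change in entropy. In electronic energy 3.5 kcal/mol, in free energy 15.3 kcal/mol: this reaction's correction comes to +11.8 kcal/mol. The entropy term alone comes to +11.6 kcal/mol: at the saddle point two molecules move as one unit, and free motion has turned into vibration. Four in five of 108 counted reactions of the class show a correction from +11.3 kcal/mol to +13.9 kcal/mol, median +12.3 kcal/mol; here it lies inside that range. A margin of 1.6 kcal/mol around the electronic barrier plus 12.3 kcal/mol took in at least four in five of these reactions: keep it for a further reaction. Here: 3.5 kcal/mol plus 12.3 kcal/mol makes 15.8 kcal/mol, against 15.3 kcal/mol computed: 0.5 kcal/mol apart, inside the margin.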